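Drawn out, the oxazol-2-yl member of this pair is `C/[CH:5]=[CH:3]/[CH:1]=[CH:6]/Cl.c1coc(C[CH:4]=[O:2])n1>>C[C@H:5]1[CH:3]=[CH:1][C@@H:6](Cl)[C@@H:4](Cc2ncco2)[O:2]1`. The diene `C/[CH:5]=[CH:3]/[CH:1]=[CH:6]/Cl` is common to both members and carries a methyl group on C5 and a chlorine on C6. Its partner is an aldehyde, whose carbonyl supplies C4 and O2. Two bonds form, C6-C4 and C5-O2, and the product is a ring of six atoms that holds O2. In that ring C1-C3 rises to a double bond and C3-C5, C1-C6 and C4-O2 drop to single bonds.

The one change lies in the aldehyde, on the carbon attached to C4. That carbon forms no new bond itself and stands next to an atom that does. In `O=CCc1ncco1` it bears an oxazol-2-yl ring, joined through the ring carbon between nitrogen and oxygen, and in `O=CCF` it bears a fluorine.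

From the structures alone, the forecaster reasoned that the aldehyde would be the electrophile. It expected a fluorine on that carbon to make C4 strongly electrophilic. The oxazole ring was expected to withdraw as well, but its effect should be diluted by the methylene spacer. The forecaster thought that a dispersion gain for the ring in the endo arrangement would offset part of the effect of fluorine. The forecaster concluded that the fluoro member would have the lower barrier, and it guessed a size for the gap.

Unless something else is named, an energy here is an electronic energy at ωB97M-V/def2-TZVP on geometries from B3LYP-D3(BJ)/def2-SVP in the gas phase and a barrier is counted from the separated molecules. The order of the two barriers comes first: the blind forecast that the fluoro member would have the lower barrier does not hold: the barrier in electronic energy above the separated molecules at ωB97M-V/def2-TZVP//B3LYP-D3(BJ)/def2-SVP in the gas phase for the fluoro member, 21.5 kcal/mol, is higher than that for the oxazol-2-yl member, 19.4 kcal/mol. The blind forecast of 1.5 kcal/mol for the gap by which the fluoro member would lie below the other, both barriers taken in electronic energy above the separated molecules at ωB97M-V/def2-TZVP//B3LYP-D3(BJ)/def2-SVP in the gas phase, came out 3.6 kcal/mol too large. Stated from one member to the other, the barrier in electronic energy above the separated molecules at ωB97M-V/def2-TZVP//B3LYP-D3(BJ)/def2-SVP in the gas phase of the oxazol-2-yl member lies 2.1 kcal/mol below that of the fluoro member.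

Each member then has its transition state to inspect, in which the reacting atoms form a ring of six atoms in the endo shape. The change stands next to C4. The bond to ask about next is C6-C4, then C5-O2 at the other end of the diene, and then the charges on C6, C5, C4 and O2. By bond order is meant the Wiberg bond order in the IAO basis, by charge the IAO charge, at B3LYP-D3(BJ)/def2-SVP. The two members are about the same in the C6-C4 distance, the C5-O2 distance, the charge on C6, the charge on C5, the charge on C4 and the charge on O2, all at the transition state. Along the path, the transition state is central in both members.

The step ends in the ring drawn above, and the reaction energy in electronic energy between the separate, relaxed molecules of the two sides at ωB97M-V/def2-TZVP//B3LYP-D3(BJ)/def2-SVP in the gas phase for the fluoro member, -30.9 kcal/mol, and that for the oxazol-2-yl member, -31.9 kcal/mol, are about the same. Last come the two barriers at the level of the geometries, where the barrier in electronic energy above the separated molecules at B3LYP-D3(BJ)/def2-SVP in the gas phase for the fluoro member, 15.9 kcal/mol, is higher than that for the oxazol-2-yl member, 13.4 kcal/mol.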